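`[Pd+:4]<-1(<-[P:2](C)(CC[P:3]1(C)C)C)[C@H:1](C(=O)OC)[CH2:5]c1ccccc1C(=O)Nc1ccccn1`

Both sides of this step keep the same periphery: the methyl ester on C1 and, on C5, a benzene ring whose neighbouring ring carbon bears an amide leading on to a pyridine ring. The step is `[Pd+:4]<-1(<-[P:2](C)(CC[P:3]1(C)C)C)[C@H:1](C(=O)OC)[CH2:5]c1ccccc1C(=O)Nc1ccccn1>>[PdH+:4]<-1<-2(<-[CH:5](c3ccccc3C(Nc3ncccc3)=O)=[CH:1]1C(=O)OC)<-[P:2](CC[P:3]2(C)C)(C)C`. The change drawn is a beta-hydride elimination at cationic palladium. An arrow shows a ligand atom that lends electrons to the metal, and neighbouring carbons with arrows are held side-on as one unit. The neural network potential OrbMol v2 gave both energies and geometries. In the starting complex Pd4 bears bis(dimethylphosphino)ethane. On the starting side a chelate ring runs through P2 and P3, and Pd4 is also bonded to C1, the carbon bearing the ester, with C5 and its H5 next door. As drawn, Pd4-H5 forms, and C5-H5 breaks; C5 joins Pd4 as part of the bound alkene. On the end side C1 and C5 share a double bond.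

What does the starting drawing keep hidden? It is not drawn, but at the start H5 and C5 are already held by Pd4, an agostic contact. Which atoms stand opposite one another on Pd4? At the start C1 stands across Pd4 from P3, at the end the former H5 from P2, and no rearranged form was computed. How do the ester and the benzene ring lie on the alkene at the end? At the end the two groups on the bound alkene stand on opposite sides of the double bond. What charge does the whole complex carry? The complex holds one positive charge overall, and the counterion was left out.

The shape can be followed first at the moving hydrogen. C5-H5 is 1.19 Å at the start and 1.73 Å in the transition structure. Pd4-H5 moves from 1.59 Å in the transition structure to 1.57 Å at the end. The carbon pair that becomes the alkene comes next. At the transition state C1-C5 reads 1.41 Å; it is 1.49 Å at the start and 1.37 Å at the end. Pd4-C5 is 2.32 Å at the start and 2.26 Å at the saddle. Pd4-C1 moves from 2.06 Å at the start to 2.17 Å at the saddle and to 2.25 Å at the end. The chelate completes the picture. Pd4-P2 is 2.25 Å at the start, 2.33 Å at the saddle and 2.36 Å at the end. Pd4-P3 reads 2.27 Å in the transition structure, against 2.33 Å at the start and 2.24 Å at the end.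

The energies come last. OrbMol v2 approximates ωB97M-V/def2-TZVPD; a small network taught at this level on like steps corrected its electronic energies. Electronic energies contain no zero-point energy, while a hydrogen moves in this step. Gas-phase electronic energy is meant, measured from the starting form. The path runs through a saddle point 5.6 kcal/mol above the start. A single starting conformer lies behind the barrier. The second minimum sits 4.2 kcal/mol above the first. One barrier of the step, forward or back, lies near the method's error. Just this one step of the cycle was computed.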